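The forecaster thought first of an intramolecular methyl transfer. In `C/[C:2](=[CH:9]/[C-:6]=[NH2+])[N:8](C)[CH3:7]` the methyl carbon C7 sits on the amino nitrogen N8, and the formally anionic carbon C6 stands at the other end of the chain N8, C2, C9, C6. In the product `C[C:2](/[CH:9]=[C:6](/N)[CH3:7])=[N:8]\C` C7 is attached to C6. The C7-N8 bond breaks and the C7-C6 bond forms, and the reacting atoms form a ring of five atoms at the transition state.

The forecaster pictured C7 bridged between N8 and C6, with its hydrogens expected to flatten on the way across. It reasoned that the reactant carries separated charges while the product is neutral, and that cancelling those charges should release much energy. The transition state should therefore not lie close to the product. Against this, the forecaster argued that a methyl group migrates poorly, since its carbon would have to pass through a pentacoordinate-like arrangement with two weak partial bonds. It reasoned further that the small ring would keep N8 and C6 from lying on one axis through C7, which should add to the cost. The barrier was guessed by weighing the driving force against this intrinsic difficulty. Both partial bonds were expected to be stretched well beyond their equilibrium values. The forecaster thought that the bond to nitrogen should be the less elongated of the two, since nitrogen was thought to be the smaller atom and the better partner for the migrating carbon. With both bonds expected to be extended to a like degree and the skeleton expected to have shifted its bond alternation only in part, the forecaster judged the position of the transition state accordingly.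

Now the calculation. The path runs in one stage, and the saddle point has a single imaginary frequency of 654i cm-1. The starting geometry has C7-N8 at 1.46 Å at the reactant end of the path. The optimised saddle point shows C7-N8 at 1.90 Å at the transition state. For this breaking bond, the forecast of 2.00 Å for C7-N8 came out 0.10 Å too long, which counts as a hit. The new bond appears in the same structure with C7-C6 at 2.16 Å. The forecast of 2.20 Å for C7-C6 came out 0.04 Å too long, which counts as a hit. Once made, the bond is found as C7-C6 at 1.50 Å at the product end of the path.

How far have the two bonds come? A convention is needed here: by bond order is meant the Wiberg bond order in the IAO basis, by charge the IAO charge, at B3LYP-D3(BJ)/def2-SVP. The migrating carbon has a C7-C6 bond order of 0.46 at the transition state and a C7-N8 bond order of 0.53. On the scale of the whole change, on average the two forming and breaking bonds stand at 44% of their change in bond order. Concerning the place of the saddle point along the path, the blind forecast that the transition state would be central holds: the transition state is central.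

What remains is the height of the climb. The convention for energies: unless something else is named, an energy here is an electronic energy at ωB97M-V/def2-TZVP on geometries from B3LYP-D3(BJ)/def2-SVP in the gas phase, and a barrier is counted from the minimum at the reactant end of the path. The two ends of the path are separated by a reaction energy of -39.5 kcal/mol in electronic energy between the minima at the two ends of the path at ωB97M-V/def2-TZVP//B3LYP-D3(BJ)/def2-SVP in the gas phase. The methyl shift is computed to have a barrier of 55.0 kcal/mol in electronic energy above the minimum at the reactant end of the path at ωB97M-V/def2-TZVP//B3LYP-D3(BJ)/def2-SVP in the gas phase. On this quantity, the blind forecast of 38.0 kcal/mol for the barrier in electronic energy above the minimum at the reactant end of the path at ωB97M-V/def2-TZVP//B3LYP-D3(BJ)/def2-SVP in the gas phase came out 17.0 kcal/mol too low.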